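`c1c(Cl)c2c(cn(c2cc1)Cc1ccc(cc1)Cl)[C@@H](O)[C@@H]1COC(=O)[C:2]1=[CH2:6].[CH:9]1CCCCC1`

The bonds to inspect are C6-C9 and C6-C2 in `c1c(Cl)c2c(cn(c2cc1)Cc1ccc(cc1)Cl)[C@@H](O)[C@@H]1COC(=O)[C:2]1=[CH2:6].[CH:9]1CCCCC1>>C1[CH:9]([CH2:6][C:2]2[C@@H](COC2=O)[C@@H](c2c3c(cccc3Cl)n(Cc3ccc(Cl)cc3)c2)O)CCCC1`.

One bond forms: C6-C9, between the methylene carbon C6 of the substrate and the radical carbon C9 of the cyclohexyl radical. None breaks. C6-C2, double as drawn, becomes single.

In kind, the step is an attack of a carbon radical on the methylene end of an alkene that bears a carbonyl group.

What sits on the reacting atoms? C6 carries two hydrogens and nothing else. C2 is a ring atom, bonded to the carbonyl carbon and to a ring carbon that bears the side chain with the hydroxyl group. C9 carries one hydrogen and two ring carbons. The ring of the substrate has five members, with the ester group inside it. In the product, C2 is the radical carbon, next to the carbonyl group.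

How far apart are C6 and C9 in the transition state, and how long is C6-C2 there? The computed structure has C6-C9 of length 2.34 Å at the transition state and a C6-C2 distance of 1.35 Å at the saddle point.

Which lengths stand on either side of these? Beside them stand a C6-C2 distance of 1.32 Å in the path's first minimum and a C6-C2 distance of 1.48 Å at the end of the path. For the bond to C9, the calculation returns a C6-C9 separation of 1.55 Å at the end of the path.

How large is the barrier? For the energies, gas-phase electronic energy is meant, measured from the two partners' complex. A neural network potential named OrbMol v2 gave geometries and energies. The calculation finds a barrier of 7.6 kcal/mol. The barrier is counted from one conformer and arrangement of the partners, and a lower one is not ruled out.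

And where does the step come out? It comes out with a reaction energy of -22.0 kcal/mol, between the path's two minima. The potential was fitted to ωB97M-V in def2-TZVPD.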